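`[Au+:3]<-1(<-[C:2](#[C:5]1C)c1c([NH2:1])cc(O)c(c1)C(OCc1c(C)oc(o1)=O)=O)<-[C:4]1N(C=CN1c1c(C)cccc1C)c1c(cccc1C)C`

Next to Au3 sit C4 and the alkyne carbons C2 and C5: `[Au+:3]<-1(<-[C:2](#[C:5]1C)c1c([NH2:1])cc(O)c(c1)C(OCc1c(C)oc(o1)=O)=O)<-[C:4]1N(C=CN1c1c(C)cccc1C)c1c(cccc1C)C>>[Au:3]([C:2]1=[C:5](C)[NH2+:1]c2cc(c(C(=O)OCc3oc(oc3C)=O)cc21)O)<-[C:4]1N(C=CN1c1c(C)cccc1C)c1c(cccc1C)C`. In the starting complex Au3 carries a dixylyl imidazolylidene carbene. C2 is bonded to an arene, and the neighbouring ring carbon of that arene bears the amine nitrogen N1, while C5 bears a methyl group. The same arene carries a hydroxyl group and an ester, whose oxygen leads through a methylene group to a methyl-substituted dioxolone ring. The step is the closure of a five-membered ring by a neighbouring heteroatom on a gold-bound alkyne. The new ring holds N1, C5, C2 and the arene carbons bearing N1 and C2, and in the drawn end Au3 sits on C2 with C4 still attached, while N1 carries its hydrogens and the charge. Behind the energies and coordinates stands OrbMol v2, which is a neural network potential. The whole bears one positive charge, with no counterion. By the drawing, C5-N1 forms while Au3-C5 breaks.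

The forecaster had the drawing, the kind of step, the method and a note on the starting form, but no number. The forecaster took the carbene as a strong donor, which made this cation a moderately good activator of the alkyne, and judged that the xylyl wings shielded the metal while adding little direct strain to the closure. The forecaster reasoned that as N1 attacked, the metal had to slip toward C2, which would become a vinyl carbon held by a single sigma bond, and that the methyl group on C5 would stabilise developing positive charge at the cost of slight crowding. It judged the amine nitrogen a weak nucleophile, its lone pair being conjugated with the ring and the ester sitting para to it, and expected little help from the meta hydroxyl group. The closure also seemed geometrically awkward, an endo attack in which the rigid arene forced N1 toward the alkyne at a tight angle. The product kept an ammonium-like charge on N1, with no base present to remove a proton, so the step was judged roughly thermoneutral or mildly uphill, with a fairly late saddle point. From that lateness it expected a metal already largely slipped onto C2, and a bond between C5 and N1 somewhat tightened by the ring constraint.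

OrbMol v2 aims to copy ωB97M-V/def2-TZVPD; a small network taught at that level on similar steps corrected the electronic energies. The electronic energies hold no zero-point energy. Gas-phase electronic energy is meant, counted from the first minimum. The closure crosses an 18.8 kcal/mol barrier. The path began from a single initial conformer. The end lies at 0.9 kcal/mol against the start, which counts as level. For the barrier the forecast was 17.0 kcal/mol, 1.8 kcal/mol too low.

At the saddle point C5-N1 is 2.26 Å, in the product form 1.53 Å. The guess for C5-N1 in the transition structure, 1.98 Å, came out 0.28 Å too short. Au3-C5 is 2.22 Å in the reactant form, 2.82 Å at the saddle and 3.11 Å in the product form. For Au3-C5 in the transition structure the forecast came to 2.72 Å, 0.10 Å too short. At the saddle point the angle Au3-C2-C5 comes to 113°; it is 74° in the reactant form and 133° in the product form. Au3-C2 runs from 2.21 Å through 2.08 Å at the saddle to 2.05 Å, and C2-C5 goes from 1.23 Å in the reactant form to 1.26 Å in the transition state and to 1.33 Å in the product form. In the reactant form Au3-C4 is 2.03 Å, at the saddle point 2.03 Å, in the product form 2.04 Å, and at the saddle point the angle C4-Au3-C2 is 170°, in the product form 172°.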